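`C/[N:3]=[N+:8](\C)[N-:4]c1cccc(F)c1.C[C:7]#[CH:2]`

On the three-nitrogen chain, methyl groups sit on N3 and on the central N8, and a fluorophenyl ring sits on N4, with the fluorine meta to the ring carbon bound to N4; on the alkyne, a methyl group sits on C7 and a hydrogen on C2: `C/[N:3]=[N+:8](\C)[N-:4]c1cccc(F)c1.C[C:7]#[CH:2]>>C[N:3]1[N:8](C)[N:4](c2cccc(F)c2)[CH:2]=[C:7]1C`. Reading the product, N3 carries its methyl group into a new bond to the methyl-bearing carbon C7, and N4 carries its aryl ring into a new bond to the hydrogen-bearing carbon C2. With N8 between N3 and N4, the bonds N3-C7 and N4-C2 close a five-membered ring. N3-N8 drops to a single bond, and C7-C2, triple in the alkyne, is a double bond in the ring. As drawn, from left to right, this step is a 1,3-dipolar cycloaddition of an azimine to an alkyne.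

How high is the barrier of this step, what is its reaction energy, and how far do these numbers differ from one level to the next? The saddle point and the minima on both sides were optimised at B3LYP-D3(BJ)/def2-SVP, the geometry's own level; each further level named below is a single point on those structures. Barriers are counted from the separated molecules; unless something else is named they are given in electronic energy, in the gas phase, at B3LYP-D3(BJ)/def2-SVP. Starting from those structures, the calculation gives a barrier of 14.6 kcal/mol in electronic energy above the separated molecules at B3LYP-D3(BJ)/def2-SVP in the gas phase. For the step as a whole it yields a -55.4 kcal/mol reaction energy in electronic energy between the separate, relaxed molecules of the two sides at B3LYP-D3(BJ)/def2-SVP in the gas phase.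

Next comes a change of basis set alone, with the functional of the geometry's level kept. Single points on those geometries show a barrier of 13.5 kcal/mol in electronic energy above the separated molecules at B3LYP-D3(BJ)/6-31G(d)//B3LYP-D3(BJ)/def2-SVP in the gas phase. For the reaction energy of the step they show a -54.7 kcal/mol reaction energy in electronic energy between the separate, relaxed molecules of the two sides at B3LYP-D3(BJ)/6-31G(d)//B3LYP-D3(BJ)/def2-SVP in the gas phase. Going from B3LYP-D3(BJ)/def2-SVP to B3LYP-D3(BJ)/6-31G(d)//B3LYP-D3(BJ)/def2-SVP, in electronic energy in the gas phase, lowers the barrier, counted from the separated molecules, by 1.1 kcal/mol.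

The remaining level keeps the basis set of the geometry's level and changes the functional. What does it give on the same geometries? It returns a barrier of 13.5 kcal/mol in electronic energy above the separated molecules at PBE0-D3(BJ)/def2-SVP//B3LYP-D3(BJ)/def2-SVP in the gas phase. For the reaction energy it returns a -63.8 kcal/mol reaction energy in electronic energy between the separate, relaxed molecules of the two sides at PBE0-D3(BJ)/def2-SVP//B3LYP-D3(BJ)/def2-SVP in the gas phase. Going from B3LYP-D3(BJ)/def2-SVP to PBE0-D3(BJ)/def2-SVP//B3LYP-D3(BJ)/def2-SVP, in electronic energy in the gas phase, lowers the barrier, counted from the separated molecules, by 1.1 kcal/mol.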